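The bonds to be made and broken carry their atom labels in the reaction as drawn: `C[Se@:2](=[O:6])[C:9](C)(C)[CH2:5]Cc1ccco1>>C[Se:2][OH:6].C[C:9](C)=[CH:5]Cc1ccco1`. As drawn, from left to right, this step is a selenoxide syn elimination.

H5-O6 is the new bond on the product side, and H5-C5 and C9-Se2 are gone from it. C5-C9, drawn as a single bond on the left, rises to a double bond on the right. The one molecule on the left is the selenoxide. Its Se2 bears a methyl group and O6, which is drawn with a double bond to selenium, and it is bonded to C9. Se2 is also drawn with a defined stereo configuration. C9 is a quaternary carbon: besides Se2 and C5, it bears two methyl groups. C5 is a methylene carbon, with H5 as one of its two hydrogens, and it is bonded to another methylene carbon that is attached to a furan ring, at a ring carbon next to the ring oxygen.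

Two molecules stand on the right. One is a selenenic acid, in which Se2 keeps its methyl group and is joined by a single bond to O6, and O6 bears the former H5. The other is an alkene free of selenium, with C9 as the end of the double bond bearing the two methyl groups and C5 as the end bearing one hydrogen and the furan-substituted methylene group.

The class is one in which one molecule becomes two; a single level serves throughout, B3LYP-D3(BJ)/def2-SVP in the gas phase, for geometries and harmonic frequencies too; each reaction energy is the difference between the separate, relaxed molecules of the two sides: what the product side has, less what the reactant side has; each species counts as an ideal gas at 1 atm, 298.15 K. For this step the calculation gives a reaction energy of 3.4 kcal/mol in electronic energy and of -14.3 kcal/mol in free energy: its correction is -17.7 kcal/mol. By itself the entropy term is -15.9 kcal/mol: each of the two products has translation and rotation of its own, where the one reactant had a single share; the remaining -1.8 kcal/mol of the correction comes from zero-point energy and thermal enthalpy. Class aside, over 8,144 computed steps in which one molecule becomes two, none larger than 24 non-hydrogen atoms, the corrections centre on a median of -15.1 kcal/mol, with four in five between -17.1 kcal/mol and -13.3 kcal/mol; so a step of no known class is estimated by its electronic reaction energy less 15.1 kcal/mol, with 2.0 kcal/mol as the margin. The margin is too narrow for some kinds of splitting, though, which take off about 18 kcal/mol. Set apart as this class, 106 counted steps show a median correction of -15.1 kcal/mol, with -16.4 kcal/mol to -14.1 kcal/mol for four in five; this step's own correction lies under that range. With the class known, take 15.1 kcal/mol off a further step's electronic reaction energy to get the one in free energy, with a margin of 1.3 kcal/mol (how far that range reaches from its median); such a margin covers the correction alone and says nothing of how accurate either reaction energy is. The coarser rule, worked on this step, gives -11.7 kcal/mol where the calculation has -14.3 kcal/mol: 2.6 kcal/mol apart, outside the coarser rule's margin of 2.0 kcal/mol. By the class's median, 3.4 kcal/mol less 15.1 kcal/mol, the estimate for this step is -11.7 kcal/mol: a gap of 2.6 kcal/mol to the computed -14.3 kcal/mol, outside the class's margin of 1.3 kcal/mol; of the two rules neither lands nearer.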